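Look at what sits on the reacting atoms. One partner is chloroketene, `O=[C:1]=[CH:7]Cl`, a chain of two carbons capped by an oxygen. C1 is the central carbon: it is double-bonded to that oxygen and to C7, and it carries no other group. C7 is the end carbon, and it carries one chlorine and one hydrogen. The other partner is `COc1ccccc1[CH:8]=[O:3]`, an aldehyde on a benzene ring. C8 is the aldehyde carbon: it carries one hydrogen and the benzene ring, and it is double-bonded to O3. O3 carries nothing else. The benzene ring has a methoxy group on the ring carbon next to the one joined to C8.

Two new bonds form between the partners: C7-C8, from the chlorine-bearing carbon to the aldehyde carbon, and C1-O3, from the central carbon to the aldehyde oxygen. In the same reaction C7-C1 drops to a single bond, and C8-O3 drops to a single bond. No bond breaks as drawn, and every atom of both partners stays in the one product.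

The product is `COc1ccccc1[C@H:8]1[C@@H:7](Cl)[C:1](=O)[O:3]1`. Its core is a lactone, a four-membered ring of three carbons and one oxygen. Going round that ring, the atoms run C1, C7, C8 and O3, and O3 closes back onto C1. C1 keeps its outer oxygen, now as the lactone carbonyl group. C7 keeps its chlorine and its hydrogen and stands between C1 and C8. C8 keeps its hydrogen and the benzene ring, with the methoxy group still on the neighbouring ring carbon, and stands between C7 and O3. O3 is now the ring oxygen. The drawing gives a defined configuration at both C7 and C8.

A card of this reaction's class is counted over 40 reactions that we have computed ourselves, each with a path that joins its two ends; each is, as drawn, a [2+2] cycloaddition of a ketene with a carbonyl compound to a beta-lactone; all of them pair a monosubstituted ketene with an aromatic aldehyde; the same holds of this reaction, which is not one of them. A barrier counts from the separated molecules; all energies are electronic, at ωB97M-V/def2-TZVP//B3LYP-D3(BJ)/def2-SVP in the gas phase. Eight of ten barriers of the card lie between 12.4 kcal/mol and 24.0 kcal/mol; the median, 19.0 kcal/mol, is the estimate for this reaction. As an estimate for a member left out, the median of the others has a mean absolute error of 3.7 kcal/mol; for 30% of the members it lies within two kcal/mol. This reaction's calculated barrier is 16.4 kcal/mol. Against the card's middle eight tenths this barrier lies inside the span. The estimate came out 2.6 kcal/mol too high, a miss smaller than the card's mean error of 3.7 kcal/mol. At the saddle point, for C7-C8 the card's middle eight tenths run from 2.45 Å to 2.60 Å; the median of all, 2.54 Å, is the estimate; the calculated length, 2.54 Å, lies 0.00 Å from it; for C1-O3 the card's middle eight tenths run from 1.62 Å to 1.78 Å; the median of all, 1.70 Å, is the estimate; the calculated length, 1.67 Å, lies 0.03 Å from it. C7-C8 is the longer of the two forming bonds in the card's estimate and in the calculation alike. The saddle point is early, judged by how far the bond changes have come.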